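Look at the reaction as drawn, `N#C[C:2]1(C#N)[CH2:5][N:1]1c1ccc(F)cc1>>N#C[C-:2](C#N)[N+:1](c1ccc(F)cc1)=[CH2:5]`: C2-C5 breaks, N1-C5 rises to a double bond, and that is the whole list. Does any new bond form between atoms that were apart? None does. N1 stays attached to both C2 and C5 on either side of the arrow, and no hydrogen moves.

Now read the left side with me. What do you have? A three-membered ring of N1, C2 and C5. N1 carries the fluorophenyl group, with the fluorine para to N1 on that benzene ring. C2 carries two cyano groups. C5 is the methylene carbon, with its two hydrogens. Nothing on the left bears a formal charge.

And the right side? The ring is gone, so you have an open chain of three atoms, with N1 in the middle and C2 and C5 at its ends. C5 is a methylene end, doubly bound to N1. N1 bears a formal positive charge and keeps its fluorophenyl group. C2 bears a formal negative charge and keeps both cyano groups. The product is neutral overall, with its two formal charges on neighbouring atoms.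

Where do the electrons go? Take curved arrows to the drawing. The pair of C2-C5 ends up as a lone pair on C2. The lone pair on N1 ends up between N1 and C5, as the second bond there. C5 is the atom common to both bonds that change.

How high is the pass that leads from the ring to the open chain?

Each number in a solvent rests on single points at the gas-phase geometries, in electronic energy at B3LYP-D3(BJ)/def2-SVP, and is set against the gas phase; the barrier is counted from the minimum at the reactant end of the path; up to 0.5 kcal/mol counts as about the same. The calculation finds a barrier of 24.4 kcal/mol in the gas phase for this ring opening. In acetonitrile the conductor-like model lowers the barrier by 2.0 kcal/mol and SMD lowers it by 1.9 kcal/mol. In toluene the conductor-like model lowers the barrier by 0.9 kcal/mol and SMD lowers it by 1.3 kcal/mol. In the conductor-like model the barrier comes out 1.1 kcal/mol lower in acetonitrile than in toluene. By charge is meant the IAO charge. The labelled atoms are N1, which carries the fluorophenyl group, C2, which carries the two cyano groups, and C5, the methylene carbon; at them C2-C5 breaks and N1-C5 rises to a double bond. The labelled atoms bear 0.14 e less charge, whatever its sign, at the transition state than at the reactant end of the path. In every 100 steps computed alike whose labelled atoms bear over 0.10 e less charge, signs aside, at the transition state, acetonitrile in the conductor-like model lowers the barrier in 31, raises it in 33 and leaves it about the same in 36: this step belongs to the 31 with the lower barrier; in SMD acetonitrile lowers this step's barrier. This step's gas-phase barrier is better taken from ωB97M-V/def2-TZVP, which on the same geometries gives 32.4 kcal/mol.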